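`C/[N+:6]([O-:3])=[CH:1]/c1cccs1.C/[CH:2]=[CH:9]/OC(F)(F)F`

The ring in which the bonds change holds five atoms, C1, N6, O3, C9 and C2, and the reaction `C/[N+:6]([O-:3])=[CH:1]/c1cccs1.C/[CH:2]=[CH:9]/OC(F)(F)F>>C[N:6]1[O:3][C@H:9](OC(F)(F)F)[C@@H:2](C)[C@H:1]1c1cccs1` lays it out. As drawn, from left to right, this step is a 1,3-dipolar cycloaddition of a nitrone to an alkene. In the drawing, N6 carries the formal positive charge and a methyl group, O3 carries the formal negative charge, and C1 carries the thiophene ring; on the other partner, C2 bears a methyl group and C9 the trifluoromethoxy group. C1-C2 and O3-C9 are the two new bonds. C1-N6 drops to a single bond, and C2-C9 drops to a single bond. The transition state of this step is exo. Endo and exo go by the alkene's methyl group here, and not by its ether group. How high does it stand above the complex of the two partners? And how many numbers can be called its barrier, once the kind of energy and the level vary?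

To begin, the level is ωB97M-V/def2-TZVP//B3LYP-D3(BJ)/def2-SVP in the gas phase and the energies are given in electronic energy, unless something else is named; a barrier is counted from the complex of the two partners. In these terms the step has a 25.3 kcal/mol barrier in electronic energy above the complex of the two partners at ωB97M-V/def2-TZVP//B3LYP-D3(BJ)/def2-SVP in the gas phase. The next kind of energy brings in the zero-point term, and the step then shows a 25.9 kcal/mol barrier in electronic energy with zero-point energy above the complex of the two partners at ωB97M-V/def2-TZVP//B3LYP-D3(BJ)/def2-SVP in the gas phase. A second comparison stands beside it: going from electronic energy to electronic energy with zero-point energy at B3LYP-D3(BJ)/def2-SVP in the gas phase moves the barrier, counted from the complex of the two partners, by 0.6 kcal/mol, which counts as about the same. For enthalpy the calculation finds a 24.6 kcal/mol barrier in enthalpy above the complex of the two partners at ωB97M-V/def2-TZVP//B3LYP-D3(BJ)/def2-SVP in the gas phase. Going from electronic energy to enthalpy at B3LYP-D3(BJ)/def2-SVP in the gas phase moves the barrier, counted from the complex of the two partners, by 0.7 kcal/mol, which counts as about the same.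

The free energy of activation is the difference in Gibbs free energy between the saddle point and the starting minimum, the quantity that enters the rate constant of transition state theory. The harmonic treatment of the vibrations gives a 28.7 kcal/mol barrier in free energy (harmonic, 1 atm) above the complex of the two partners at ωB97M-V/def2-TZVP//B3LYP-D3(BJ)/def2-SVP in the gas phase. Going from electronic energy to free energy (harmonic, 1 atm) at B3LYP-D3(BJ)/def2-SVP in the gas phase raises the barrier, counted from the complex of the two partners, by 3.4 kcal/mol. The treatment of the low modes comes next, and the step then has a 27.7 kcal/mol barrier in free energy (low modes after Grimme, 1 atm) above the complex of the two partners at ωB97M-V/def2-TZVP//B3LYP-D3(BJ)/def2-SVP in the gas phase. Going from electronic energy to free energy (low modes after Grimme, 1 atm) at B3LYP-D3(BJ)/def2-SVP in the gas phase raises the barrier, counted from the complex of the two partners, by 2.4 kcal/mol. The standard state is the last term to change. The harmonic treatment now carries a 28.7 kcal/mol barrier in free energy (harmonic, 1 M) above the complex of the two partners at ωB97M-V/def2-TZVP//B3LYP-D3(BJ)/def2-SVP in the gas phase. The low-mode treatment carries a 27.7 kcal/mol barrier in free energy (low modes after Grimme, 1 M) above the complex of the two partners at ωB97M-V/def2-TZVP//B3LYP-D3(BJ)/def2-SVP in the gas phase.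

The electronic energy can also be taken anew on the same structures. On the geometries optimised at B3LYP-D3(BJ)/def2-SVP, the saddle point's and those of the minima on both sides, the barrier in electronic energy above the complex of the two partners in the gas phase comes to 22.5 kcal/mol at B3LYP-D3(BJ)/def2-SVP, 22.3 kcal/mol at B3LYP-D3(BJ)/6-31G(d), 26.3 kcal/mol at ωB97X-D/6-311+G(d,p), 23.7 kcal/mol at ωB97X-D/def2-SVP and 25.3 kcal/mol at ωB97M-V/def2-TZVP. The comparison with the geometry's own level opens with the other basis set on the same functional. Set against B3LYP-D3(BJ)/def2-SVP, B3LYP-D3(BJ)/6-31G(d)//B3LYP-D3(BJ)/def2-SVP moves the barrier, counted from the complex of the two partners, by 0.2 kcal/mol, which counts as about the same, both in electronic energy in the gas phase. The other functional comes next, with two basis sets. Set against B3LYP-D3(BJ)/def2-SVP, ωB97X-D/def2-SVP//B3LYP-D3(BJ)/def2-SVP raises the barrier, counted from the complex of the two partners, by 1.2 kcal/mol, both in electronic energy in the gas phase. Set against B3LYP-D3(BJ)/def2-SVP, ωB97X-D/6-311+G(d,p)//B3LYP-D3(BJ)/def2-SVP raises the barrier, counted from the complex of the two partners, by 3.8 kcal/mol, both in electronic energy in the gas phase.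

Where does the step lead? The product is `C[C@@H]1[C@@H](OC(F)(F)F)ON(C)[C@@H]1c1cccs1`, with the ring closed. The step has a reaction energy of -15.8 kcal/mol in electronic energy between the minima at the two ends of the path at B3LYP-D3(BJ)/def2-SVP in the gas phase. The calculation arrives at a reaction energy of -25.3 kcal/mol in electronic energy between the minima at the two ends of the path at ωB97M-V/def2-TZVP//B3LYP-D3(BJ)/def2-SVP in the gas phase.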